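The question is which bonds change in `CC(=O)[C@@H]1[C@@H](C(F)(F)F)[C@H:5]2[C:3](=O)[O:4][C@@H:7]1[CH:2]=[CH:8]2>>O=[C:3]=[O:4].CC(=O)[C@@H]1[C@@H](C(F)(F)F)[CH:5]=[CH:8][CH:2]=[CH:7]1` and how high the barrier of this step stands. C5 and C7 are the two bridgehead carbons of the reactant, and each bears one hydrogen. C5 is bonded to C3, the carbonyl carbon of the lactone bridge, to the alkene carbon C8, and to the ring carbon that carries the trifluoromethyl group. C7 is bonded to O4, the ring oxygen of the lactone bridge, to the alkene carbon C2, and to the ring carbon that carries the acetyl group. These two substituted carbons are bonded to each other and form the saturated bridge, while C2 and C8 form the unsaturated one. The step drawn here, read from left to right, is a retro-Diels-Alder loss of carbon dioxide from the bicyclic adduct of a 2-pyrone and an alkene. Two bonds break, C5-C3 and C7-O4, and both of them tie the lactone bridge to the rest of the bicycle. That bridge departs as `O=[C:3]=[O:4]`, in which C3 bears two oxygens. O4-C3 rises to a double bond. C5-C8 rises to a double bond, C2-C7 rises to a double bond, and C8-C2 drops to a single bond. The remaining six carbons form the single ring of the cyclohexadiene `CC(=O)[C@H]1[CH:7]=[CH:2][CH:8]=[CH:5][C@@H]1C(F)(F)F`, with C5 and C7 now alkene carbons. Both barriers are electronic energies in the gas phase, counted from the reactant at its lowest located minimum, on geometries from B3LYP-D3(BJ)/def2-SVP. Between B3LYP-D3(BJ)/def2-SVP and B3LYP-D3(BJ)/def2-TZVP this step's barrier moves by -2.3 kcal/mol: from 32.0 kcal/mol to 29.7 kcal/mol. Eight of ten of the 244 steps of its class computed alike show a move between -3.0 kcal/mol and -1.9 kcal/mol, with a median of -2.4 kcal/mol: this step lies inside that span. For a next step of this class computed alike, add the class's median to its barrier at B3LYP-D3(BJ)/def2-SVP and allow 0.6 kcal/mol either way for the barrier at B3LYP-D3(BJ)/def2-TZVP: the sum lay that near in eight of ten or more of the steps counted. Left as it stands, this step's 32.0 kcal/mol at B3LYP-D3(BJ)/def2-SVP lies 2.3 kcal/mol from its barrier at B3LYP-D3(BJ)/def2-TZVP; with the median added the sum reads 29.6 kcal/mol and misses by 0.1 kcal/mol: within the allowance. This step belongs to the 244 steps counted. On the same geometries the more reliable ωB97M-V/def2-TZVP gives this step a barrier of 39.3 kcal/mol.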